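`C[C:5](N)=[CH2:6].C[N:8]=[N+:4]=[N-:2]`

I start with the ring of five reacting atoms at the saddle point: N2, N4, N8, C6, C5. Three of them come from the azide `C[N:8]=[N+:4]=[N-:2]`, where N8 bears a methyl group, N4 is the middle nitrogen and N2 is the terminal one. Two come from the alkene `C[C:5](N)=[CH2:6]`. There C5 bears a methyl group and an amino group, and C6 is the methylene end.

Now I pair the ends. C5-N2 forms. C6-N8 forms. That joins the terminal nitrogen to the substituted carbon and the methylated nitrogen to the methylene carbon. I check this against the product `C[N:8]1[N:4]=[N:2][C:5](C)(N)[CH2:6]1`. Yes: C5 still has its methyl and amino groups, and now sits between N2 and C6. C5-C6 drops to a single bond, and so does N4-N8. The drawn product keeps one double bond, between N4 and N2.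

So the step is clear as a drawing. What does it cost? And how much does that cost move when the same structures are handed to another level?

I fix the convention before any energy: the level is B3LYP-D3(BJ)/def2-SVP in the gas phase and the energies are given in electronic energy, unless something else is named; a barrier is counted from the separated molecules. The saddle point and the minima were optimised at that level; every other level is a single point on those structures.

I begin at the geometry's own level. The climb there comes out as a barrier of 18.1 kcal/mol in electronic energy above the separated molecules at B3LYP-D3(BJ)/def2-SVP in the gas phase.

Next I turn to the closest relative by name. The computed result is a barrier of 24.2 kcal/mol in electronic energy above the separated molecules at B3LYP/def2-SVP//B3LYP-D3(BJ)/def2-SVP in the gas phase. Put as a shift, at B3LYP-D3(BJ)/def2-SVP, in electronic energy, the D3(BJ) dispersion term lowers the barrier, counted from the separated molecules, by 6.1 kcal/mol.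

Then I move on to the next level in the series. On the same structures I find a barrier of 26.8 kcal/mol in electronic energy above the separated molecules at M06-2X/def2-TZVP//B3LYP-D3(BJ)/def2-SVP in the gas phase. Against my starting point, going from B3LYP-D3(BJ)/def2-SVP to M06-2X/def2-TZVP//B3LYP-D3(BJ)/def2-SVP, in electronic energy in the gas phase, raises the barrier, counted from the separated molecules, by 8.7 kcal/mol.

One level is left. It yields a barrier of 24.6 kcal/mol in electronic energy above the separated molecules at ωB97M-V/def2-TZVP//B3LYP-D3(BJ)/def2-SVP in the gas phase. For this final comparison, going from B3LYP-D3(BJ)/def2-SVP to ωB97M-V/def2-TZVP//B3LYP-D3(BJ)/def2-SVP, in electronic energy in the gas phase, raises the barrier, counted from the separated molecules, by 6.5 kcal/mol.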